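Which bonds have to be made and broken, and between which labelled atoms, in `O=[C:5]([CH:1]=[N+:3]=[N-:4])[CH2:2]CC(F)F>>[N:4]#[N:3].O=[C:5]=[CH:1][CH2:2]CC(F)F`?

As drawn, from left to right, this step is a Wolff rearrangement.

One bond is new on the product side: C2-C1. Two bonds are gone: C2-C5 and C1-N3. The carbon C2 is bonded to C5 on the left and to C1 on the right, and C1 has lost its bond to nitrogen.

What is the molecule on the left? It is one diazo ketone, `[N-:4]=[N+:3]=[CH:1][C:5](=O)[CH2:2]CC(F)F`. C5 is its carbonyl carbon and stands between C1 and C2. C1 carries one hydrogen and is double-bonded to N3. As drawn, N3 bears a formal positive charge and N4 a formal negative charge.

What sits at C2? It is a methylene carbon, and the chain it heads ends in a difluoromethyl group. That whole chain stands on C1 on the right.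

What stands on the right? There are two molecules. One is dinitrogen, `[N:4]#[N:3]`, made up of N3 and N4. The other is a ketene, `O=[C:5]=[CH:1][CH2:2]CC(F)F`, in which the carbonyl oxygen is double-bonded to C5.

What becomes of the bonds that join the reacting atoms on both sides? C5-C1 rises to a double bond, and N3-N4 rises to a triple bond. Neither product carries a formal charge as drawn.

A reaction energy here is the product side's energy less the reactant side's, taken between the separate, relaxed molecules of the two sides; in this class one molecule becomes two; the geometries, the harmonic frequencies and the energies all come from one level, B3LYP-D3(BJ)/def2-SVP in the gas phase; each species counts as an ideal gas at 1 atm, 298.15 K.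

The correction of this step is -12.9 kcal/mol: its reaction energy is -20.0 kcal/mol in electronic energy and -32.9 kcal/mol in free energy.

By itself the entropy term is -11.1 kcal/mol: each of the two products has translation and rotation of its own, where the one reactant had a single share; the remaining -1.8 kcal/mol of the correction comes from zero-point energy and thermal enthalpy.

Class aside, over 8,144 computed steps in which one molecule becomes two, none larger than 24 non-hydrogen atoms, the median correction is -15.1 kcal/mol, four in five from -17.1 kcal/mol to -13.3 kcal/mol; so a step of no known class is estimated by its electronic reaction energy less 15.1 kcal/mol, with 2.0 kcal/mol as the margin. The margin is too narrow for some kinds of splitting, though, which take off about 18 kcal/mol.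

In this class by itself 110 steps are counted: a median correction of -12.7 kcal/mol, with four in five from -13.3 kcal/mol to -12.1 kcal/mol; the step told here stands inside that range.

To estimate the reaction energy in free energy of a further step of this class, take 12.7 kcal/mol off its electronic reaction energy and allow 0.6 kcal/mol, that range's farthest reach from its median; the margins told here describe the correction's spread, not the reaction energy's accuracy.

On this step the coarser rule gives -35.1 kcal/mol against -32.9 kcal/mol computed: 2.2 kcal/mol apart, outside the coarser rule's margin of 2.0 kcal/mol.

Worked with the class's median, -20.0 kcal/mol less 12.7 kcal/mol comes to -32.7 kcal/mol, 0.2 kcal/mol from the computed -32.9 kcal/mol, inside the class's margin of 0.6 kcal/mol; the nearer estimate is the class's. On the same geometries the more reliable ωB97M-V/def2-TZVP gives this step an electronic reaction energy of -32.2 kcal/mol.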